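Two carbonyl groups stand at the two ends of a nitrogen-nitrogen link in the step `N[C:2](=O)[N:8](O)N[CH:7]=[O:6]>>N[C:2](=O)[O:6][C@@H:7]1N[N:8]1O`. Steps of two public data sets, computed anew, with the same pattern of forming, breaking and order-changing bonds between the same elements make up its class.

What sits at the reacting atoms of the reactant `N[C:2](=O)[N:8](O)N[CH:7]=[O:6]`? C2 is a carbonyl carbon that bears an amino group, its own doubly bonded oxygen, and N8. N8 bears a hydroxyl group, C2 and a further nitrogen. That further nitrogen bears one hydrogen and the formyl group, whose carbon is C7. C7 bears one hydrogen and is doubly bonded to O6. The reactant is an open chain, with no ring as drawn.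

Which bonds change? Two bonds form, N8-C7 and C2-O6. One bond breaks, N8-C2. C7-O6 drops to a single bond. The carbonyl carbon C2 thus passes from N8 to O6, and it takes its amino group and its own carbonyl oxygen along. No hydrogen changes its place as drawn, and the hydroxyl group stays on N8.

Which atoms make up the reacting core? At the saddle point the reacting atoms form a ring of four atoms: C2, N8, C7 and O6, each linked to the next in that order, with O6 linked back to C2.

What is new in the product `N[C:2](=O)[O:6][C@@H:7]1N[N:8]1O`? It holds a three-membered ring made of C7, N8 and the nitrogen that stood between them in the chain. C7 bears one hydrogen, O6 and both ring nitrogens. O6 links C7 to C2, which makes a carbamate group of that end. N8 bears the hydroxyl group and two ring bonds.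

Gas phase, electronic energies, barriers from the minimum at the reactant end of the path; the geometries come from B3LYP-D3(BJ)/def2-SVP. At B3LYP/def2-SVP this step's barrier is 74.7 kcal/mol, at B3LYP-D3(BJ)/def2-SVP 74.3 kcal/mol: a move by -0.4 kcal/mol. Among the 96 steps of its class computed alike the median move is -0.3 kcal/mol; between -1.0 kcal/mol and +0.2 kcal/mol lie eight of ten: this step lies inside that span. Between B3LYP/def2-SVP and B3LYP-D3(BJ)/def2-SVP the class's median move is small, -0.3 kcal/mol: on a next step of this class computed alike it is the allowance that counts: 0.7 kcal/mol around the barrier at B3LYP/def2-SVP with the median added, as in eight of ten or more of these steps. On this step itself 74.7 kcal/mol with the median added gives 74.4 kcal/mol, 0.1 kcal/mol from the 74.3 kcal/mol at B3LYP-D3(BJ)/def2-SVP: within that allowance; taken as it is, the barrier at B3LYP/def2-SVP misses that at B3LYP-D3(BJ)/def2-SVP by 0.4 kcal/mol; this step is itself among the 96 steps counted.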